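Faced with `C[C:3](=O)[CH2:9]/[C:2](N)=[CH:7]\O>>C[C:3](=O)[C@@H:7](O)[C:2](N)=[CH2:9]`, the forecaster thought of the acetyl group migrating along a three-carbon frame.

Which atoms take part can be read off the drawing. C3 carries the methyl group and the carbonyl oxygen on both sides of the arrow. On the left it is bonded to C9, and on the right it is bonded to C7. C9-C3 breaks and C3-C7 forms. C2 carries the amino group throughout, and C7 carries the hydroxyl group. The double bond of the frame stands between C2 and C7 on the left and between C2 and C9 on the right. C9-C2 rises to a double bond, and C2-C7 drops to a single bond.

How high should the barrier be? The forecaster reasoned that the amino group on C2 and the hydroxyl group on C7 would let the three-carbon unit carry positive charge comfortably. It reasoned that the departing acetyl fragment would carry the matching negative charge. The forecaster expected this charge separation to ease the climb. It also expected a cost from holding C3 over the middle of the three-carbon unit in a bridged geometry.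

What should the saddle point look like? The forecaster pictured C3 roughly equidistant from C7 and C9. It expected both bonds to be long partial bonds, with C3-C7 a little shorter than C9-C3. It concluded that the transition state would be central.

Now to the calculation, and to the height of the climb. Energies are given in electronic energy at ωB97M-V/def2-TZVP//B3LYP-D3(BJ)/def2-SVP in the gas phase, unless something else is named, and a barrier is counted from the minimum at the reactant end of the path. The calculation gives a 56.7 kcal/mol barrier in electronic energy above the minimum at the reactant end of the path at ωB97M-V/def2-TZVP//B3LYP-D3(BJ)/def2-SVP in the gas phase. The blind forecast of 30.0 kcal/mol for the barrier in electronic energy above the minimum at the reactant end of the path at ωB97M-V/def2-TZVP//B3LYP-D3(BJ)/def2-SVP in the gas phase was 26.7 kcal/mol too low.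

What separates the two ends of the step? The step as a whole comes out with a -2.3 kcal/mol reaction energy in electronic energy between the minima at the two ends of the path at ωB97M-V/def2-TZVP//B3LYP-D3(BJ)/def2-SVP in the gas phase.

How long are the two bonds at C3? At the transition state C3, C9, C2 and C7 form a ring of four atoms. For the new bond, the optimised structures have C3-C7 at 1.54 Å at the product end of the path and C3-C7 at 2.09 Å at the transition state. The forecast of 2.15 Å for C3-C7 was 0.06 Å too long, which counts as a hit. The breaking bond begins as C9-C3 at 1.53 Å at the reactant end of the path and stands as C9-C3 at 2.05 Å at the transition state. The forecast of 2.25 Å for C9-C3 was 0.20 Å too long. C3-C7 at the transition state, 2.09 Å, is longer than C9-C3, 2.05 Å.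

How far have the bonds come at the saddle point? Charges are IAO charges and bond orders are Wiberg bond orders in the IAO basis, at B3LYP-D3(BJ)/def2-SVP. Along the path the bonds change in one stage. The computed structure has C3-C7 with a bond order of 0.40 at the transition state and C9-C3 with a bond order of 0.43. Within the three-carbon frame stand C9-C2 with a bond order of 1.21 and C2-C7 with a bond order of 1.18. C3-C7 stands at 41% of its change in bond order, and C9-C3 stands at 56% of its change in bond order. The two forming and breaking bonds have made 49% of their change in bond order on average. The blind forecast that the transition state would be central holds: the saddle point is central.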